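In `CC(=O)[C:5]#[N+:1][O-:6].C/[CH:2]=[N:9]/C>>CC(=O)[C:5]1=[N:1][O:6][C@H:2](C)[N:9]1C`, an acetyl group sits directly on C5, the carbon end of the nitrile oxide, whose other end is O6, while the imine carries one methyl group on C2 and another on N9, with a hydrogen as the remaining substituent on C2.

As drawn, from left to right, this step is a 1,3-dipolar cycloaddition of a nitrile oxide to an imine.

In the nitrile oxide, C5 is drawn triply bonded to N1, which bears a formal positive charge, and N1 is bonded to O6, which bears a formal negative charge. Two bonds form: C5-N9 joins the nitrile carbon to the imine nitrogen, and O6-C2 joins the oxygen to the imine carbon. C5-N1 is drawn as a double bond in the product, and N9-C2 drops to a single bond. The product carries no formal charge, and its five-membered ring consists of C5, N1, O6, C2 and N9. In that ring, N9 is bonded to three carbons. C2 bears four different substituents and is drawn with one defined configuration.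

One level serves throughout, B3LYP-D3(BJ)/def2-SVP, and the energies are electronic; as its zero a barrier has the separated molecules; the structures are the gas-phase ones throughout, and a solvent model is laid on them in single-point calculations. For this step the calculation gives a barrier of 4.3 kcal/mol in the gas phase and of 4.4 kcal/mol in a conductor-like polarizable continuum model of toluene: the change of medium shifts the barrier by +0.1 kcal/mol. Looking at all 73 counted steps of this class, the shifts centre on a median of +1.1 kcal/mol, with eight of ten inside +0.4 kcal/mol to +1.7 kcal/mol; this step belongs to those counted and lies below that span. If a further step of this class is in question, the class's rule gives that step's barrier in the conductor-like model of toluene as the one in the gas phase plus 1.1 kcal/mol, plus or minus 0.7 kcal/mol (so far does the span reach from its median); the margin tells how well the one medium's barrier can stand in for the other's, nothing on the continuum model's accuracy; more than half of the median shift is margin here (0.7 kcal/mol of 1.1 kcal/mol): the direction carries to a further step, the size much less so. This step's barrier by the rule is 4.3 kcal/mol plus 1.1 kcal/mol, which is 5.4 kcal/mol, and the calculation in the conductor-like model of toluene has 4.4 kcal/mol, so that 1.0 kcal/mol lies between the two, outside the margin; the barrier in the gas phase, left as it is, lies 0.1 kcal/mol from the value computed in the conductor-like model of toluene: nearer than the rule's estimate.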